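Look with me at the two molecules as drawn, and ask which groups sit on the reacting atoms. The diene `Cl[C:9]([CH:2]=[CH2:8])=[CH2:1]` carries a chlorine on C9, an inner carbon of its four-carbon chain; its two ends, C8 and C1, are plain methylene groups. The partner `N#CCOC(=O)[CH:4]=[CH2:5]` has an ester group on C4, and the oxygen of that ester bears a methylene group with a cyano group on it; C5 is an unsubstituted methylene end.

What has to happen to reach `N#CCOC(=O)[C@@H:4]1[CH2:8][CH:2]=[C:9](Cl)[CH2:1][CH2:5]1`? C8-C4 forms and C1-C5 forms. C8-C2, C9-C1 and C4-C5 each drop to a single bond, and C2-C9 rises to a double bond. The product is a six-membered ring with the chlorine still on C9 and the ester on C4.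

What does the saddle point look like? There the reacting atoms form a ring of six atoms, the diene is s-cis, and the approach is endo. It was optimised, like the minima on both sides, at B3LYP-D3(BJ)/def2-SVP in the gas phase.

Now the open questions. How high is the barrier at the level of the geometry? What do two other levels give as single points on those same structures? By how much does each differ?

You need a convention before any energy: what follows is electronic energy at B3LYP-D3(BJ)/def2-SVP in the gas phase wherever nothing else is named, with each barrier counted from the separated molecules. For the climb to this saddle point the calculation finds a barrier of 7.0 kcal/mol in electronic energy above the separated molecules at B3LYP-D3(BJ)/def2-SVP in the gas phase. And the energy of the whole step? It comes out as a reaction energy of -47.7 kcal/mol in electronic energy between the separate, relaxed molecules of the two sides at B3LYP-D3(BJ)/def2-SVP in the gas phase.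

Take the next level. Here you get a barrier of 11.5 kcal/mol in electronic energy above the separated molecules at M06-2X/6-311+G(d,p)//B3LYP-D3(BJ)/def2-SVP in the gas phase. As for the shift, set against B3LYP-D3(BJ)/def2-SVP, M06-2X/6-311+G(d,p)//B3LYP-D3(BJ)/def2-SVP raises the barrier, counted from the separated molecules, by 4.5 kcal/mol, both in electronic energy in the gas phase. The step as a whole has a reaction energy of -48.3 kcal/mol in electronic energy between the separate, relaxed molecules of the two sides at M06-2X/6-311+G(d,p)//B3LYP-D3(BJ)/def2-SVP in the gas phase.

Then the third level, which yields a barrier of 14.8 kcal/mol in electronic energy above the separated molecules at ωB97X-D/def2-TZVP//B3LYP-D3(BJ)/def2-SVP in the gas phase. For the two sides it gives a reaction energy of -47.8 kcal/mol in electronic energy between the separate, relaxed molecules of the two sides at ωB97X-D/def2-TZVP//B3LYP-D3(BJ)/def2-SVP in the gas phase. How large is its shift? Set against B3LYP-D3(BJ)/def2-SVP, ωB97X-D/def2-TZVP//B3LYP-D3(BJ)/def2-SVP raises the barrier, counted from the separated molecules, by 7.8 kcal/mol, both in electronic energy in the gas phase.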